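How do the two sides of this ring opening differ, and how much of that can I read straight from the drawing?

Start with the groups on the reacting atoms in `O=C(C(F)(F)F)[C:2]1=[CH:4][C:6](=O)[C@H:8]1Cl>>O=C(C(F)(F)F)/[C:2]([CH:4]=[C:6]=O)=[CH:8]/Cl`. C8 bears a chlorine and a hydrogen, C6 a carbonyl oxygen, C4 a hydrogen, and C2 a ketone carbonyl that ends in a trifluoromethyl group. As drawn, from left to right, this step is an electrocyclic ring opening of a cyclobutenone to a vinylketene. The reactant is a four-membered cyclic ketone with one double bond in its ring. The product has no ring: C6 and its oxygen form a ketene unit bonded through C4 to C2, and C2 links that unit to a chlorinated alkene end at C8. On the way across, C6-C8 breaks. C6-C4 rises to a double bond, C2-C8 rises to a double bond, and C4-C2 drops to a single bond. Both of the new double bonds join atoms that were already bonded in the ring, and no pair of atoms that was apart on the reactant side becomes bonded. C8 is a stereocentre in the reactant; in the product the drawing fixes the geometry of C2-C8, with the chlorine on the same side as C4.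

The two levels differ in how the energy is computed, not in the structures: the geometries are those of B3LYP-D3(BJ)/def2-SVP; electronic energies in the gas phase are used throughout; reaction energies are differences between the reactant and the product, each at its lowest located minimum. At M06-2X/def2-TZVP this step's reaction energy is -11.6 kcal/mol; at ωB97M-V/def2-TZVP it is -8.3 kcal/mol: a shift of +3.3 kcal/mol. In this class, with 919 steps counted, the shift has a median of +2.5 kcal/mol, eight of ten from +2.0 kcal/mol to +3.1 kcal/mol; among those counted, this step lies over that span. For a further step in this class, add 2.5 kcal/mol to the value at M06-2X/def2-TZVP, and the result estimates that step's reaction energy at ωB97M-V/def2-TZVP; 0.6 kcal/mol is the margin, as far as that span reaches from the median; the margin tells how well the one level can stand in for the other in this class, not how accurate either is. For this step the rule yields -11.6 kcal/mol plus 2.5 kcal/mol, that is -9.1 kcal/mol; the value computed at ωB97M-V/def2-TZVP is -8.3 kcal/mol, a gap of 0.8 kcal/mol, outside the margin.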